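Notes to self on one step. What the forecaster could see: the structures, the bonds that change, the level and the medium. What it could not see: any number from the calculation. I keep the same order here and read the drawing before anything else, one atom at a time. The step itself runs as `Cl[C:2]1=[C:3](c2ccoc2)[O:10][C:9](=[O:6])[C:4]1=[O:1]>>[O+:6]#[C-:9].Cl[C:2]([C:3](c1ccoc1)=[O:10])=[C:4]=[O:1]`. The step drawn here, read from left to right, is a loss of carbon monoxide from a furan-2,3-dione to an alpha-oxoketene.

The ring in `[O:6]=[C:9]1[O:10][C:3](c2ccoc2)=[C:2](Cl)[C:4]1=[O:1]` has five members. Going round it, the atoms are C2, C3, O10, C9 and C4. C2 bears the chlorine and C3 bears the furan ring. C2 and C3 share the double bond of the ring, and O10 links C3 to C9. O6 sits on C9 and O1 sits on C4, so C9 and C4 are two adjacent carbonyl carbons. Two bonds break, O10-C9 and C9-C4. C9 leaves with O6 as `[C-]#[O+]`, and the remaining atoms open up to `[O:1]=[C:4]=[C:2](Cl)[C:3](=[O:10])c1ccoc1`. In that open chain O10-C3 rises to a double bond, C2-C3 drops to a single bond and C4-C2 rises to a double bond.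

Now the reasoning from the structures alone. The forecaster pictured C9 leaving as a one-carbon unit with the remaining atoms unfolding. The forecaster reasoned that C9-C4 joins two carbonyl carbons and should be a weak bond, so it expected this bond to be stretched the most. O10-C9 was thought to be a stronger and stiffer bond of the ester type, and it should stretch less. The forecaster judged the departing fragment a very good one, and it reasoned that the chlorine and the furan ring should ease the step through growing conjugation. From that it inferred a figure for the barrier. The forecaster argued that the strong triple bond of the departing fragment and the new conjugation should make up for the two broken bonds, and it concluded that the transition state should be central.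

From here on, everything comes from the calculation, with geometry ahead of energies. Start with the bond between the two carbonyl carbons. The calculation has C9-C4 measuring 1.55 Å at the reactant end of the path. The optimised transition state has C9-C4 measuring 2.19 Å at the transition state. The forecast of 2.05 Å for C9-C4 came out 0.14 Å too short, which counts as a hit.

Now the carbon-oxygen bond out to the ring oxygen. Its path runs from O10-C9 measuring 1.39 Å at the reactant end of the path to O10-C9 measuring 2.17 Å at the transition state. As for this stretch, the forecast of 1.65 Å for O10-C9 came out 0.52 Å too short.

Next, the atoms around the departing carbon. Bond orders are Wiberg bond orders in the IAO basis and charges are IAO charges, at B3LYP-D3(BJ)/def2-SVP. The departing carbon shows C9 with a charge of 0.47 e at the reactant end of the path and then C9 with a charge of 0.25 e at the transition state. The ring oxygen shows O10 with a charge of -0.32 e at the reactant end of the path and then O10 with a charge of -0.43 e at the transition state. The ketone carbon next to the departing one shows C4 with a charge of 0.29 e at the reactant end of the path and then C4 with a charge of 0.43 e at the transition state.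

Then the bonds themselves. For the breaking pair I note O10-C9 with a bond order of 0.19 and C9-C4 with a bond order of 0.27. On the open chain I write down O10-C3 with a bond order of 1.60, C4-C2 with a bond order of 1.45 and C2-C3 with a bond order of 1.13. The bonds to the two carbonyl oxygens carry C9-O6 with a bond order of 2.43 and C4-O1 with a bond order of 2.00. O10-C9 stands at 82% of its change in bond order, and C9-C4 stands at 69% of its change in bond order. On average the two breaking bonds stand at 75% of their change in bond order, with a synchronicity of 0.91 at the transition state. The path has a single stage. Turning to the look of the transition state, the blind forecast that the transition state would be central does not hold: this is a late transition state.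

Energies come next. The level is ωB97M-V/def2-TZVP//B3LYP-D3(BJ)/def2-SVP in the gas phase and the energies are given in enthalpy, unless something else is named; a barrier is counted from the reactant at its lowest located minimum. For the whole step there is an 18.1 kcal/mol reaction energy in enthalpy between the separate, relaxed molecules of the two sides at ωB97M-V/def2-TZVP//B3LYP-D3(BJ)/def2-SVP in the gas phase. At this level the step lies further uphill than implied by the guess that the triple bond and the new conjugation would make up for the broken bonds. The medium gets two entries in these notes. Going from the gas phase to a conductor-like polarizable continuum model of toluene at B3LYP-D3(BJ)/def2-SVP, in electronic energy, raises the barrier, counted from the reactant at its lowest located minimum, by 1.9 kcal/mol. Going from the gas phase to a conductor-like polarizable continuum model of acetonitrile at B3LYP-D3(BJ)/def2-SVP, in electronic energy, raises the barrier, counted from the reactant at its lowest located minimum, by 3.6 kcal/mol. Last, the height of the climb, one method after another. The barrier in enthalpy above the reactant at its lowest located minimum in the gas phase, always with the saddle point and the minima on both sides as optimised at B3LYP-D3(BJ)/def2-SVP, comes to 33.4 kcal/mol at B3LYP-D3(BJ)/def2-SVP, 33.0 kcal/mol at B3LYP/6-31G(d), 32.5 kcal/mol at B3LYP-D3(BJ)/6-31G(d), 37.4 kcal/mol at ωB97X-D/def2-SVP and 31.7 kcal/mol at ωB97M-V/def2-TZVP. The blind forecast of 31.0 kcal/mol for the barrier in enthalpy above the reactant at its lowest located minimum at ωB97M-V/def2-TZVP//B3LYP-D3(BJ)/def2-SVP in the gas phase came out 0.7 kcal/mol too low, which counts as a hit.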